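How high is the barrier of the step `C[C:8]1=[N+:6]([O-:3])CCC1.C/[CH:9]=[CH:1]/C=O>>C[C@:8]12CCC[N:6]1[O:3][C@H:9](C)[C@H:1]2C=O`, how long are its two forming bonds at the transition state, and where on the path does that transition state stand?

The forecaster saw the drawn structures, the bonds that change, the level, the medium and the question, and the numbers of the calculation stayed hidden from it. The step drawn here, read from left to right, is a 1,3-dipolar cycloaddition of a nitrone to an alkene. Partner A is `C[C:8]1=[N+:6]([O-:3])CCC1`, which bears O3, N6 and C8, and partner B is `C/[CH:9]=[CH:1]/C=O`, which bears C1 and C9. Partner A is drawn as a five-membered ring. In that ring C8 carries a methyl group and a double bond to N6, N6 carries the positive formal charge, and O3 on N6 carries the negative one. Partner B is an open chain of four carbons. C9 carries a methyl group, C1 carries the formyl group, and a double bond joins C1 and C9. Two bonds form, C8-C1 and O3-C9. C8-N6 drops to a single bond and C1-C9 drops to a single bond, and C8, N6, O3, C9 and C1 close into a new ring. In the product C8 bears the methyl group, a ring carbon, N6 and C1.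

The forecaster reasoned that O3 should be the more nucleophilic end of partner A. It reasoned that C9 should be the most electrophilic site of partner B because of its conjugation to the carbonyl. The forecaster expected O3-C9 to be the more advanced bond at the transition state and C8-C1 to lag behind it. C8 would become a quaternary centre, so it should approach C1 reluctantly and keep its distance long. The forecaster judged that both new bonds should be only partly made at the transition state and that the alkene should not yet be strongly pyramidalized. The reorganisation of the nitrone should be incomplete as well. The forecaster concluded that the transition state should be central, between early and late. The forecaster thought that the quaternary carbon at C8 should raise the barrier somewhat.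

Now the calculation. It locates a saddle point with a single imaginary frequency of 425i cm-1, and along the path the bonds change in one stage. Taking the carbon-carbon contact, the optimised structure has C8-C1 measuring 2.30 Å at the transition state. The forecast of 2.38 Å for C8-C1 is 0.08 Å longer than the calculated value and counts as a hit. Across the oxygen-carbon contact the same structure shows O3-C9 measuring 1.81 Å. The forecast of 2.02 Å for O3-C9 is 0.21 Å longer than the calculated value. The new ring then closes with C8-C1 measuring 1.59 Å at the product end of the path and O3-C9 measuring 1.45 Å.

Bond orders come next; by bond order is meant the Wiberg bond order in the IAO basis, by charge the IAO charge, at B3LYP-D3(BJ)/def2-SVP. The bonds being made stand with C8-C1 with a bond order of 0.31 at the transition state and O3-C9 with a bond order of 0.54. The two bonds drawn double in the partners carry C8-N6 with a bond order of 1.33 and C1-C9 with a bond order of 1.29. Turning to the motion across the saddle point, C8-C1 makes up 37% of the stretching of the two forming bonds in the imaginary mode, while O3-C9 makes up 63% of the stretching of the two forming bonds in the imaginary mode. Counted as shares of the whole change, C8-C1 has made 34% of its change in bond order at the transition state, and O3-C9 has made 57% of its change in bond order. On average the two forming bonds stand at 46% of their change in bond order, with a synchronicity of 0.75 at the transition state. The blind forecast that the transition state would be central holds: the transition state is central.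

What remains is the energy. Unless something else is named, an energy here is an electronic energy with zero-point energy at ωB97M-V/def2-TZVP on geometries from B3LYP-D3(BJ)/def2-SVP in the gas phase and a barrier is counted from the complex of the two partners. Each partner pays for its deformation, and the electronic distortion energy of partner A at B3LYP-D3(BJ)/def2-SVP in the gas phase, 19.0 kcal/mol, is larger than that of partner B, 15.3 kcal/mol. Against that cost stands an electronic interaction energy of -32.3 kcal/mol between the two distorted partners at the transition state at B3LYP-D3(BJ)/def2-SVP in the gas phase. For the whole step the calculation arrives at a reaction energy of -12.5 kcal/mol between the minima at the two ends of the path, in electronic energy with zero-point energy at ωB97M-V/def2-TZVP//B3LYP-D3(BJ)/def2-SVP in the gas phase. For the height asked about in the question, with the saddle point and the minima on both sides kept as optimised at B3LYP-D3(BJ)/def2-SVP, the barrier in electronic energy with zero-point energy above the complex of the two partners in the gas phase comes to 15.2 kcal/mol at B3LYP-D3(BJ)/def2-SVP, 17.1 kcal/mol at M06-2X/def2-TZVP, 12.3 kcal/mol at PBE0-D3(BJ)/def2-SVP, 17.5 kcal/mol at ωB97X-D/6-311+G(d,p) and 15.8 kcal/mol at ωB97M-V/def2-TZVP. The blind forecast of 14.5 kcal/mol for the barrier in electronic energy with zero-point energy above the complex of the two partners at ωB97M-V/def2-TZVP//B3LYP-D3(BJ)/def2-SVP in the gas phase lies 1.3 kcal/mol under the calculated value and counts as a hit.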